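`CC(=O)[CH:3]=[N+:7]=[N-:8].C[C:4]#[C:5]c1ccccn1`

We begin with the ring of five reacting atoms at the saddle point: C3, N7, N8, C5 and C4. To see where those atoms come from, we put the whole step on the board: `CC(=O)[CH:3]=[N+:7]=[N-:8].C[C:4]#[C:5]c1ccccn1>>CC(=O)[C@H:3]1[N:7]=[N:8][C:5](c2ccccn2)=[C:4]1C`.

On the left, C3 carries a hydrogen and an acetyl group and stands at the end of the chain C3, N7, N8, with a positive formal charge on N7 and a negative one on N8. In the other molecule, C4 carries a methyl group, C5 carries the pyridine ring, and C4-C5 is drawn as a triple bond. The step drawn here, read from left to right, is a 1,3-dipolar cycloaddition of a diazo compound to an alkyne. Two bonds form: C3-C4 and N8-C5. C3-N7 drops to a single bond, and the product has C4-C5 drawn as a double bond.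

We work with one set of geometries: the saddle point, in which the acetyl carbonyl group is s-trans to the C3-N7 bond, and the minima on both sides were optimised at B3LYP-D3(BJ)/def2-SVP, and every other level is a single point on those structures. Two questions now stand on the board. How high is this barrier? What does each of the other levels do to it?

We settle our convention before any energy: unless something else is named, barriers are counted from the separated molecules and given in electronic energy, in the gas phase, at B3LYP-D3(BJ)/def2-SVP. Our opening change swaps the functional and keeps the basis set: in electronic energy in the gas phase, the change from B3LYP-D3(BJ)/def2-SVP to PBE0-D3(BJ)/def2-SVP//B3LYP-D3(BJ)/def2-SVP moves the barrier, counted from the separated molecules, by 0.8 kcal/mol: the two values count as about the same. The same functional with the other basis set comes next: in electronic energy in the gas phase, the change from B3LYP-D3(BJ)/def2-SVP to PBE0-D3(BJ)/def2-TZVP//B3LYP-D3(BJ)/def2-SVP raises the barrier, counted from the separated molecules, by 2.1 kcal/mol. Now we change functional and basis set at once: in electronic energy in the gas phase, the change from B3LYP-D3(BJ)/def2-SVP to M06-2X/6-311+G(d,p)//B3LYP-D3(BJ)/def2-SVP raises the barrier, counted from the separated molecules, by 3.8 kcal/mol. The last of the four changes brings in one more functional: in electronic energy in the gas phase, the change from B3LYP-D3(BJ)/def2-SVP to ωB97X-D/def2-TZVP//B3LYP-D3(BJ)/def2-SVP raises the barrier, counted from the separated molecules, by 6.9 kcal/mol.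

Now the barriers themselves, beginning where the geometry was found. We write down a barrier that comes to 14.7 kcal/mol above the separated molecules, in electronic energy at B3LYP-D3(BJ)/def2-SVP in the gas phase. Beside it goes a barrier that comes to 13.9 kcal/mol above the separated molecules, in electronic energy at PBE0-D3(BJ)/def2-SVP//B3LYP-D3(BJ)/def2-SVP in the gas phase. The calculation then has a barrier that comes to 16.8 kcal/mol above the separated molecules, in electronic energy at PBE0-D3(BJ)/def2-TZVP//B3LYP-D3(BJ)/def2-SVP in the gas phase. In the same order we add a barrier that comes to 18.5 kcal/mol above the separated molecules, in electronic energy at M06-2X/6-311+G(d,p)//B3LYP-D3(BJ)/def2-SVP in the gas phase. We close this column with a barrier that comes to 21.6 kcal/mol above the separated molecules, in electronic energy at ωB97X-D/def2-TZVP//B3LYP-D3(BJ)/def2-SVP in the gas phase.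

What about the other end of the step, where the new ring stands complete? The calculation starts from a -50.6 kcal/mol reaction energy between the separate, relaxed molecules of the two sides, in electronic energy at B3LYP-D3(BJ)/def2-SVP in the gas phase. Then come a -59.2 kcal/mol reaction energy between the separate, relaxed molecules of the two sides, in electronic energy at PBE0-D3(BJ)/def2-SVP//B3LYP-D3(BJ)/def2-SVP in the gas phase and a -53.2 kcal/mol reaction energy between the separate, relaxed molecules of the two sides, in electronic energy at PBE0-D3(BJ)/def2-TZVP//B3LYP-D3(BJ)/def2-SVP in the gas phase. The remaining entries on the board are a -49.5 kcal/mol reaction energy between the separate, relaxed molecules of the two sides, in electronic energy at M06-2X/6-311+G(d,p)//B3LYP-D3(BJ)/def2-SVP in the gas phase and a -49.5 kcal/mol reaction energy between the separate, relaxed molecules of the two sides, in electronic energy at ωB97X-D/def2-TZVP//B3LYP-D3(BJ)/def2-SVP in the gas phase.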